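`COc1ccc([C:8]2=[C:7](C#N)[C:9](=[O:3])[C:5](=[O:6])[O:2]2)cc1`

A para-methoxyphenyl group sits on C8 and a cyano group sits next door on C7 in the step drawn as `COc1ccc([C:8]2=[C:7](C#N)[C:9](=[O:3])[C:5](=[O:6])[O:2]2)cc1>>COc1ccc([C:8]([C:7](C#N)=[C:9]=[O:3])=[O:2])cc1.[C-:5]#[O+:6]`. The step drawn here, read from left to right, is a loss of carbon monoxide from a furan-2,3-dione to an alpha-oxoketene.

The starting material is a five-membered ring of O2, C8, C7, C9 and C5. C8 and C7 are joined by the one carbon-carbon double bond of the ring, and the aryl group and the cyano group stand on the two ends of that alkene. C9 carries the ketone oxygen O3, and C5 carries the carbonyl oxygen O6. These two carbonyl carbons are neighbours in the ring, joined by C5-C9. C5 is also bonded to the ring oxygen O2, and O2, C5 and O6 form an ester group inside the ring. O2 is the link from C5 back to C8. The ring atoms carry no hydrogen.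

Two bonds break, O2-C5 and C5-C9, and both of them are bonds to C5. C5 leaves the ring with O6 still on it, and C5-O6 rises to a triple bond in carbon monoxide. The ring is gone from the organic product, which is an open chain. O2 stays on C8 and O2-C8 rises to a double bond, and C8 is now a ketone carbon bearing the aryl group. C7-C8 drops to a single bond. C9-C7 rises to a double bond, and C9, with O3 on it, is now the central carbon of a ketene. C7 bears the cyano group, the new aryl ketone and that ketene unit.

B3LYP-D3(BJ)/def2-SVP, gas phase, for energies, geometries and harmonic frequencies alike; in this class one molecule passes through the saddle point, and both barriers count from the reactant at its lowest located minimum. Added here is the change in zero-point energy, the energy that a molecule's vibrations keep even at absolute zero. A correction of -3.1 kcal/mol leads from 34.2 kcal/mol in electronic energy to 31.1 kcal/mol with zero-point energy. Four in five of 313 counted reactions of the class show a correction from -3.0 kcal/mol to -2.5 kcal/mol, median -2.8 kcal/mol. Taking 2.8 kcal/mol off the electronic barrier of each of these reactions gave the one with zero-point energy to within 0.3 kcal/mol in at least four cases in five: the margin to keep. Here: 31.4 kcal/mol with the median correction, 31.1 kcal/mol by the calculation: 0.3 kcal/mol apart, inside the margin.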